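The bonds to be made and the bonds to be rewritten all lie in the six-carbon chain of `Brc1ccc(/[CH:3]=[CH:2]/[CH:1]=[CH:8]\[CH:6]=[CH2:7])cc1>>Brc1ccc([C@H:3]2[CH2:7][CH:6]=[CH:8][CH:1]=[CH:2]2)cc1`. As drawn, from left to right, this step is a 6 pi electrocyclic ring closure. One bond has to be made, C7-C3, and it joins the two ends of that chain. Nothing is cut outright: the other five changes are changes of bond order along the chain. C6-C8 rises to a double bond. C1-C2 rises to a double bond as well. C7-C6 drops to a single bond, C8-C1 drops to a single bond, and C2-C3 drops to a single bond.

The reactant is an open-chain conjugated triene, with three double bonds alternating with two single bonds. C7 is a methylene end, with two hydrogens and no substituent. C3, at the other end, bears one hydrogen and a para-bromophenyl group. C2, C1, C8 and C6 each bear one hydrogen. As drawn, the double bond between C3 and C2 is trans, with the aryl group and C1 on opposite sides of it. The middle double bond, between C1 and C8, is cis, with C2 and C6 on one side of it. The aryl ring and its bromine take part in none of the changes, and no hydrogen moves from one carbon to another.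

What is new in the product is a six-membered carbon ring, closed by C7-C3 and holding two double bonds. C7 is now a ring methylene. C3 is now a saturated ring carbon and a stereocentre, bearing its hydrogen, the aryl group, C2 and C7, and one configuration is drawn.

Geometries from B3LYP-D3(BJ)/def2-SVP; on them electronic energies in the gas phase, barriers from the reactant at its lowest located minimum. -0.7 kcal/mol: by so much this step's barrier moves from M06-2X/def2-TZVP, 29.9 kcal/mol, to ωB97M-V/def2-TZVP, 29.2 kcal/mol. Eight of ten of the 171 steps of its class computed alike show a move between -1.0 kcal/mol and +0.2 kcal/mol, with a median of -0.4 kcal/mol: this step lies inside that span. The class's median move, -0.4 kcal/mol, is small: what counts on a next step of this class computed alike is the allowance: the barrier at M06-2X/def2-TZVP with the median added came within 0.6 kcal/mol of the barrier at ωB97M-V/def2-TZVP in eight of ten or more of these steps. For this step the sum is 29.5 kcal/mol and the barrier at ωB97M-V/def2-TZVP 29.2 kcal/mol: 0.3 kcal/mol apart, within the allowance.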